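Start with what the forecaster had in hand: the two drawn molecules, the bonds that change, the level, the medium and what was asked. It had no number from the calculation, so every energy, length and bond order below was closed to it.

The step drawn here, read from left to right, is a hetero-Diels-Alder reaction of a diene with a heterodienophile. Partner A is `C/[CH:8]=[CH:4]/[CH:6]=[CH:9]/Cl`, which bears C4, C6, C8 and C9, and partner B is `COC[CH:2]=[O:3]`, which bears C2 and O3.

Reading the drawing: C8 carries the methyl group and C9 the chlorine, with C4 and C6 between them. C2 is the aldehyde carbon, which bears the methoxymethyl chain, and O3 is its oxygen. C8-C2 and C9-O3 form, so a six-membered ring closes with O3 in it. C4-C6 rises to a double bond. C8-C4, C6-C9 and C2-O3 drop to single bonds. In the drawn product C2, C8 and C9 are stereocentres.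

Now the reasoning from those structures. The forecaster reasoned that the polarized carbonyl offered an electrophilic carbon and a nucleophilic oxygen. It reasoned that C8 was the more electron-rich end of the diene. It expected the chlorine on C9 to stabilize positive character at the other end through its lone pairs. The forecaster concluded that C8 should attack C2 first and that C9-O3 should lag. It expected C9-O3 to be noticeably longer than C8-C2 at the saddle point.

On the height of the climb, the forecaster judged the methoxymethyl group to be a slight help. It expected the chlorine to lower the nucleophilicity of the diene somewhat. The forecaster thought the carbonyl was essentially unactivated. It expected an enthalpic cost and an entropic penalty for bringing two molecules together. It reasoned from these costs to one figure for the barrier in free energy. The forecaster reasoned that one bond would be fairly advanced and the other only beginning. It concluded that the transition state would be central.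

Now the calculation. At the transition state the reacting atoms form a ring of six atoms, and the arrangement is endo. The optimised structure has C8-C2 at 1.99 Å at the transition state. The forecast of 2.05 Å for C8-C2 was 0.06 Å too long, which counts as a hit. The same saddle point has C9-O3 at 2.05 Å. The forecast of 2.45 Å for C9-O3 was 0.40 Å too long. For comparison, the calculation has C8-C2 at 1.54 Å at the product end of the path and C9-O3 at 1.36 Å.

Lengths alone leave the electrons out, so bond orders come next. The charges are IAO charges and the bond orders are of Wiberg's kind, in the IAO basis, at B3LYP-D3(BJ)/def2-SVP. The two new bonds show a C8-C2 bond order of 0.49 at the transition state and a C9-O3 bond order of 0.33. Along the diene chain the saddle point has a C4-C6 bond order of 1.44, a C8-C4 bond order of 1.35 and a C6-C9 bond order of 1.42. The carbonyl has a C2-O3 bond order of 1.40. C8-C2 has covered 50% of the way to its product bond order, and C9-O3 has covered 30% of the way to its product bond order. The two forming bonds have made 40% of their change in bond order on average. C8-C2 is further along than C9-O3 at the transition state. The blind forecast that the transition state would be central holds: the saddle point is central.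

Charges, atom by atom, each at both points of the path. The aldehyde carbon has 0.26 e on C2 at the reactant end of the path, then 0.14 e on C2 at the transition state. Its oxygen has -0.38 e on O3 at the reactant end of the path, then -0.47 e on O3 at the transition state. At the chlorine end of the diene the calculation has -0.16 e on C9 at the reactant end of the path, then -0.02 e on C9 at the transition state. At the methyl end it has -0.11 e on C8 at the reactant end of the path, then -0.12 e on C8 at the transition state.

Now the energy side. Barriers are counted from the separated molecules; unless something else is named they are given in free energy (harmonic, 1 atm), in the gas phase, at ωB97M-V/def2-TZVP//B3LYP-D3(BJ)/def2-SVP. Among the frontier orbitals, the gap from the HOMO of partner A to the LUMO of partner B at B3LYP-D3(BJ)/def2-SVP, 5.1 eV, is smaller than the gap from the HOMO of partner B to the LUMO of partner A at B3LYP-D3(BJ)/def2-SVP, 5.9 eV. Bending each partner into its saddle-point shape has a price, and the electronic distortion energy of partner A at B3LYP-D3(BJ)/def2-SVP in the gas phase, 26.7 kcal/mol, is larger than that of partner B, 16.2 kcal/mol. The 26.7 kcal/mol of electronic energy to distort partner A, the 16.2 kcal/mol of electronic energy to distort partner B and the electronic interaction energy of -23.8 kcal/mol between them add up to the barrier of 19.1 kcal/mol in electronic energy above the separated molecules at B3LYP-D3(BJ)/def2-SVP in the gas phase.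

Next, the continuum media. Going from the gas phase to the SMD (solvation model based on density) continuum model of acetonitrile at B3LYP-D3(BJ)/def2-SVP, in electronic energy, raises the barrier, counted from the separated molecules, by 1.7 kcal/mol. Going from the gas phase to the SMD (solvation model based on density) continuum model of toluene at B3LYP-D3(BJ)/def2-SVP, in electronic energy, raises the barrier, counted from the separated molecules, by 1.3 kcal/mol.

Between the two ends of the step, the calculation has a -9.7 kcal/mol reaction energy in free energy (harmonic, 1 atm) between the separate, relaxed molecules of the two sides at ωB97M-V/def2-TZVP//B3LYP-D3(BJ)/def2-SVP in the gas phase.

That leaves the climb itself, across the functionals. On the geometries optimised at B3LYP-D3(BJ)/def2-SVP, the saddle point's and those of the minima on both sides, the barrier in free energy (harmonic, 1 atm) above the separated molecules in the gas phase comes to 34.8 kcal/mol at B3LYP-D3(BJ)/def2-SVP, 43.2 kcal/mol at B3LYP/6-31G(d), 38.1 kcal/mol at ωB97X-D/def2-SVP, 41.4 kcal/mol at ωB97X-D/def2-TZVP and 39.6 kcal/mol at ωB97M-V/def2-TZVP. The blind forecast of 33.0 kcal/mol for the barrier in free energy (harmonic, 1 atm) above the separated molecules at ωB97M-V/def2-TZVP//B3LYP-D3(BJ)/def2-SVP in the gas phase was 6.6 kcal/mol too low.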